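`Fc1ccc(/[CH:5]=[CH:7]\[CH2:4][O:9][C:8]#[N:1])cc1>>Fc1ccc([C@@H:5]([N:1]=[C:8]=[O:9])[CH:7]=[CH2:4])cc1`

`CC(C)O/[CH:5]=[CH:7]\[CH2:4][O:9][C:8]#[N:1]>>CC(C)O[C@@H:5]([CH:7]=[CH2:4])[N:1]=[C:8]=[O:9]`

The two reactions shown share their class: either one, taken from left to right as drawn, is a [3,3]-sigmatropic rearrangement of an allylic cyanate or thiocyanate to an isocyanate or isothiocyanate.

The 4-fluorophenyl member and the isopropoxy member have the same six labelled atoms, C5, C7, C4, O9, C8 and N1, and the same bonds change between them. On each left-hand side stands an open chain: C5 and C7 form an alkene, C7 bears the methylene carbon C4, and C4 carries the cyanate oxygen O9, whose neighbour C8 ends in the nitrogen N1. On each right-hand side stands an isocyanate: C5, a stereocentre with one hydrogen, bears N1 of the isocyanate group, and C7 and C4 make up a terminal vinyl group. N1-C5 forms, a bond absent from the left-hand side, and O9-C4 breaks. The drawn bond order changes as well: C4-C7 rises to a double bond, C7-C5 drops to a single bond, C8-O9 rises to a double bond, and N1-C8, triple on the left-hand side, is double on the right-hand side. The one group that differs is the substituent on C5: in the 4-fluorophenyl member an aromatic ring bonded through a ring carbon, in the isopropoxy member a group bonded through its oxygen. On both sides of each reaction this group stands directly on C5, an atom whose bonds change.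

The structures of reactants and products were optimised once, at B3LYP-D3(BJ)/def2-SVP, and both levels use them; right-hand side less left-hand side, taken between the reactant and the product, each at its lowest located minimum: that is either member's reaction energy; reaction energies are ranked with their signs, the more negative being the lower, and not ranked at 1.0 kcal/mol or less apart; what is compared throughout is the electronic reaction energy in the gas phase. The 4-fluorophenyl member has a reaction energy of -27.3 kcal/mol at B3LYP/def2-SVP, the isopropoxy member one of -25.0 kcal/mol; the 4-fluorophenyl member's reaction energy is the lower of the two, by 2.3 kcal/mol. For the reaction energy at B3LYP-D3(BJ)/def2-SVP the calculation returns -27.6 kcal/mol for the 4-fluorophenyl member and -25.0 kcal/mol for the isopropoxy member; the 4-fluorophenyl member's reaction energy is the lower of the two, by 2.6 kcal/mol. Run the isopropoxy member's reaction forwards and the 4-fluorophenyl member's backwards, on paper: the energy of that exchange is the isopropoxy member's reaction energy less the 4-fluorophenyl member's. The step from B3LYP/def2-SVP to B3LYP-D3(BJ)/def2-SVP changes the reaction energy of the 4-fluorophenyl member by -0.3 kcal/mol and that of the isopropoxy member by 0.0 kcal/mol; the difference was +2.3 kcal/mol and becomes +2.6 kcal/mol: a change of 0.3 kcal/mol. For 206 pairs from 148 reactions of the class, this change of level shifts a reaction energy by 1.0 kcal/mol and the difference within a pair by 0.7 kcal/mol, median sizes; in eight pairs out of ten the difference changes by at most 1.4 kcal/mol; ranking is possible at B3LYP/def2-SVP for 144 pairs: at B3LYP-D3(BJ)/def2-SVP the ranking comes out the same in 125, opposite in none, too close to call in 19; this pair is part of that count. Looking ahead to the next pair of this class, the difference at B3LYP/def2-SVP serves as the estimate at B3LYP-D3(BJ)/def2-SVP, to within 1.4 kcal/mol eight times out of ten; of the 144 ranked pairs the ranking survives in 125; the 0.7 kcal/mol of a difference compares with 1.0 kcal/mol for a reaction energy on its own: larger, though not double; whether either level is right in itself, these counts do not say. Carried over unchanged, this pair's difference would be off by 0.3 kcal/mol, within the 1.4 kcal/mol allowed; and the 4-fluorophenyl member keeps the lower reaction energy from B3LYP/def2-SVP to B3LYP-D3(BJ)/def2-SVP.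

How often such an estimate holds was counted on some computed cases of the class; for further cases it may hold less often.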